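How close does a forecast made from the drawn structures alone come to the calculation on this step?

Let us begin with what the forecaster could see, and what it could not. It saw the two structures, the bonds that change, the level and the medium. It saw no number of the calculation: no energy, no length and no bond order.

So read the drawing just as it did. The step as drawn is `COC(=O)[C:5]#[N+:3][N-:1]C.c1cncc([C:6]#[CH:7])c1>>COC(=O)[c:5]1[n:3][n:1](C)[cH:7][c:6]1-c1cccnc1`. As drawn, from left to right, this step is a 1,3-dipolar cycloaddition of a nitrile imine to an alkyne. Partner A is `C[N-:1][N+:3]#[C:5]C(=O)OC`, which bears N1, N3 and C5, and partner B is `[CH:7]#[C:6]c1cccnc1`, which bears C6 and C7.

Take the atoms one at a time. C5 carries the ester group and is triple-bonded to N3. N3 bears a formal positive charge and sits between C5 and N1. N1 bears a formal negative charge and carries the methyl group. On the other molecule, C6 carries the pyridyl ring and is triple-bonded to C7, the terminal carbon with its hydrogen. C5-C6 and N1-C7 are the two bonds that form, and they close a five-membered ring. The ester group stays on C5 and the pyridyl ring stays on C6, so those two groups end up on neighbouring ring atoms.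

From here the reasoning belongs to the forecaster. The forecaster reasoned that the ester group on C5 would make that end of partner A the electrophilic one. It reasoned that the methyl group would leave N1 comparatively electron rich. The forecaster thought that the pyridyl ring would make the terminal carbon C7 the nucleophilic site of partner B.

Now look at which ends the drawing joins. C5 meets C6, and N1 meets C7. The forecaster concluded that the electronically favoured contact would go unmade here. C5 and C6 both bear a group. The forecaster expected the contact of those two substituted centres to keep C5-C6 long at the transition state. It expected N1-C7 to be the shorter of the two forming bonds.

Next came the height of the climb. The forecaster reasoned that the mismatch and the contact at C5-C6 would raise the barrier above the most favourable case. The forecaster judged that the forming bonds would stay long and that the new ring would be far from built. It concluded that the transition state would sit central along the path.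

Now the calculation, and the geometry comes first. The optimised structure has C5-C6 measuring 2.36 Å at the transition state. The forecast of 2.38 Å for C5-C6 was 0.02 Å too long, which counts as a hit. Beside it stands N1-C7 measuring 2.31 Å. The forecast of 2.18 Å for N1-C7 was 0.13 Å too short, which counts as a hit. For scale, the two new bonds stand at C5-C6 measuring 1.43 Å at the product end of the path and N1-C7 measuring 1.36 Å.

A distance is one measure of a bond, and its order is another. Here bond orders are Wiberg bond orders in the IAO basis and charges are IAO charges, at B3LYP-D3(BJ)/def2-SVP. The bond order of C5-C6 at the transition state, 0.21, and that of N1-C7, 0.23, are about the same. Inside the partners the structure shows a bond order of 1.50 for N3-N1 at the transition state, a bond order of 2.03 for C5-N3 and a bond order of 2.57 for C6-C7.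

How far have the forming bonds come? Bond by bond, C5-C6 has covered 16% of the way to its product bond order, and N1-C7 has covered 18% of the way to its product bond order. The two forming bonds have made 17% of their change in bond order on average, with a synchronicity of 0.95 at the transition state. The blind forecast that the transition state would be central does not hold: this is an early transition state. At the transition state, N1-C7 and C5-C6 are about equally far along, and the path has a single stage.

Two electronic details belong here as well. Between the partners, partner A has given up 0.05 e of charge at the transition state, and partner B has taken up 0.05 e of charge at the transition state. For the frontier orbitals of the separate molecules, the gap from the HOMO of partner B to the LUMO of partner A at B3LYP-D3(BJ)/def2-SVP, 5.7 eV, is larger than the gap from the HOMO of partner A to the LUMO of partner B at B3LYP-D3(BJ)/def2-SVP, 5.1 eV.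

Only the energies remain. The level is PBE0-D3(BJ)/def2-TZVP//B3LYP-D3(BJ)/def2-SVP in the gas phase, the energies are given in electronic energy and a barrier is counted from the complex of the two partners, unless something else is named. Across the step one finds a -109.0 kcal/mol reaction energy at PBE0-D3(BJ)/def2-TZVP//B3LYP-D3(BJ)/def2-SVP in the gas phase, in electronic energy, between the minima at the two ends of the path. For the climb itself, the calculation gives an 11.2 kcal/mol barrier at PBE0-D3(BJ)/def2-TZVP//B3LYP-D3(BJ)/def2-SVP in the gas phase, in electronic energy, above the complex of the two partners. The blind forecast of 14.0 kcal/mol for the barrier in electronic energy above the complex of the two partners at PBE0-D3(BJ)/def2-TZVP//B3LYP-D3(BJ)/def2-SVP in the gas phase was 2.8 kcal/mol too high.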